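Let us begin with what is drawn on the board. The azide `C[Si](C)(C)C[N:5]=[N+:6]=[N-:7]` carries its trimethylsilylmethyl group on N5. N6 in the middle has the formal positive charge, and N7 at the other end has the formal negative charge and no group at all. In the alkene `CO[CH:3]=[CH2:8]` the methoxy group sits on C3, and C8 is a plain methylene end.

Two bonds form on each path, and each closes a ring of five atoms: C3, C8, N7, N6 and N5. The two paths differ in how the ends pair up. The path called substituted carbon at substituted nitrogen is drawn as `C[Si](C)(C)C[N:5]=[N+:6]=[N-:7].CO[CH:3]=[CH2:8]>>CO[C@H:3]1[N:5](C[Si](C)(C)C)[N:6]=[N:7][CH2:8]1`. There N5-C3 and N7-C8 form, and the ring `CO[C@@H]1CN=NN1C[Si](C)(C)C` results, with the methoxy carbon bonded directly to the nitrogen that bears the silylmethyl group. The path called substituted carbon at terminal nitrogen is drawn as `C[Si](C)(C)C[N:5]=[N+:6]=[N-:7].CO[CH:3]=[CH2:8]>>CO[C@@H:3]1[N:7]=[N:6][N:5](C[Si](C)(C)C)[CH2:8]1`. There N5-C8 and N7-C3 form, and we reach `CO[C@H:3]1[CH2:8][N:5](C[Si](C)(C)C)[N:6]=[N:7]1`, with the methoxy carbon bonded to the unsubstituted N7. On either path C3-C8 and N5-N6 each drop to a single bond.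

What can we say from the drawings alone? The forecaster reasoned that the filled orbital of the alkene would meet the empty orbital of the azide. It reasoned that the oxygen lone pair would push density onto C8, and it judged that C3 could best support positive character. The forecaster thought that N7 would be the electrophilic end of the azide. The forecaster expected that C8 would pair with N7 and that C3 would close onto N5. The rival pairing should be a poor electronic match, with C8 forced onto the less electrophilic N5. The forecaster expected that the substituted carbon at substituted nitrogen path would have the lower barrier. It guessed the size of the gap as well.

We now bring in the energies, and what follows is electronic energy at ωB97M-V/def2-TZVP on geometries from B3LYP-D3(BJ)/def2-SVP in the gas phase, with each barrier counted from the separated molecules, wherever nothing else is named. On the order of the two barriers, the blind forecast that the substituted carbon at substituted nitrogen path would have the lower barrier holds: the barrier in electronic energy above the separated molecules at ωB97M-V/def2-TZVP//B3LYP-D3(BJ)/def2-SVP in the gas phase on the substituted carbon at terminal nitrogen path, 22.9 kcal/mol, is higher than that on the substituted carbon at substituted nitrogen path, 20.0 kcal/mol. The blind forecast of 3.0 kcal/mol for the gap by which the substituted carbon at substituted nitrogen path would lie below the other, both barriers taken in electronic energy above the separated molecules at ωB97M-V/def2-TZVP//B3LYP-D3(BJ)/def2-SVP in the gas phase, came out 0.1 kcal/mol too large, which counts as a hit. The substituted carbon at substituted nitrogen path is favoured over the substituted carbon at terminal nitrogen path, of the paths computed, and the barrier in electronic energy above the separated molecules at ωB97M-V/def2-TZVP//B3LYP-D3(BJ)/def2-SVP in the gas phase of the substituted carbon at substituted nitrogen path lies 2.9 kcal/mol below that of the substituted carbon at terminal nitrogen path.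

Now we look inside the two transition states, where the reacting atoms form a ring of five atoms on each path. Bond orders are Wiberg bond orders in the IAO basis, at B3LYP-D3(BJ)/def2-SVP. The transition state is early in both paths. We write the forming bonds of one path on the board. N5-C3 has covered 29% of the way to its product bond order at the transition state of the substituted carbon at substituted nitrogen path, and N7-C8 has covered 38% of the way to its product bond order. Now the rival pair. N5-C8 has covered 36% of the way to its product bond order at the transition state of the substituted carbon at terminal nitrogen path, and N7-C3 has covered 35% of the way to its product bond order. At the transition state of the substituted carbon at terminal nitrogen path, N5-C8 and N7-C3 are about equally far along.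

Let us set the two saddle points side by side. Taking both forming bonds at once, the mean share of their change in bond order that the two forming bonds have made at the transition state of the substituted carbon at terminal nitrogen path, 36%, and that at the transition state of the substituted carbon at substituted nitrogen path, 33%, are about the same. As for synchronicity, the synchronicity at the transition state of the substituted carbon at terminal nitrogen path, 0.98, is larger than that at the transition state of the substituted carbon at substituted nitrogen path, 0.87.

From the saddle points we move on to the two rings, and the reaction energy in electronic energy between the separate, relaxed molecules of the two sides at ωB97M-V/def2-TZVP//B3LYP-D3(BJ)/def2-SVP in the gas phase on the substituted carbon at terminal nitrogen path, -30.9 kcal/mol, is higher than that on the substituted carbon at substituted nitrogen path, -34.0 kcal/mol. Finally, on the same two transition states, the barrier in electronic energy above the separated molecules at B3LYP-D3(BJ)/def2-SVP in the gas phase on the substituted carbon at terminal nitrogen path, 15.6 kcal/mol, is higher than that on the substituted carbon at substituted nitrogen path, 13.6 kcal/mol.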